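How far does the barrier of this step move between the two kinds of calculation, and what should I allow for on a next step of its class?

Let us start from the drawing, with the groups around the reacting atoms: `CC(O)[CH:3](N)[C:1]#[N:7]>>CC(O)[CH:3](N)[N+:7]#[C-:1]`. The bonds that change in this step: a carbon-nitrogen bond forms and a carbon-carbon bond breaks; the members of its class, steps that start from one molecule, drawn from two public data sets and recomputed here, share this pattern. In the steps of one class the same bonds change and the same ones share an atom; the members have at most 10 non-hydrogen atoms.

Look at C3. It carries one hydrogen, an amino group and the cyano group, whose carbon is C1 and whose nitrogen is N7. Its remaining neighbour is a carbon bearing a hydroxyl group and a methyl group, and the hydroxyl oxygen stands two bonds away from C3. C1 is bonded to C3 and joined to N7 by a triple bond, and N7 has no other partner. The reactant, `CC(O)[CH:3](N)[C:1]#[N:7]`, is an acyclic molecule of seven non-hydrogen atoms, and none of them carries a formal charge. In this step C3-C1 breaks and C3-N7 forms, and both bonds involve the same cyano group. The product, `[C-:1]#[N+:7][CH:3](N)C(C)O`, is an isocyanide: N7 now bears C3 and a formal positive charge, and C1, bonded to N7 alone, bears a formal negative charge.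

The geometries come from B3LYP-D3(BJ)/def2-SVP; the barriers, electronic energies in the gas phase, count from the minimum at the reactant end of the path. From B3LYP/def2-SVP to B3LYP-D3(BJ)/def2-SVP this step's barrier goes from 54.9 kcal/mol to 53.8 kcal/mol: by -1.1 kcal/mol. Among the 297 steps of its class computed alike the median move is -0.3 kcal/mol; between -1.0 kcal/mol and +0.4 kcal/mol lie eight of ten: this step lies under the lower end of that span. A small median move, -0.3 kcal/mol: the allowance is what to mind; for a next step of this class computed alike, add the class's median to its barrier at B3LYP/def2-SVP and allow 0.7 kcal/mol either way for the barrier at B3LYP-D3(BJ)/def2-SVP: the sum lay that near in eight of ten or more of the steps counted. With nothing added this step's barriers at B3LYP/def2-SVP and at B3LYP-D3(BJ)/def2-SVP lie 1.1 kcal/mol apart; adding the median gives 54.6 kcal/mol and leaves 0.8 kcal/mol: outside the allowance. This step is one of the 297 steps counted.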